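`C[NH:5][NH:9][C:4](C)(C)[CH2:6]C`

Which bonds have to be made and broken here? Look for C6-H5, C4-C6 and N5-H5 in the reaction as drawn: `C[NH:5][NH:9][C:4](C)(C)[CH2:6]C>>C/[N:5]=[NH+:9]/[C-:4](C)C.C[CH3:6]`. This step is classed by the bonds that change in it: a carbon-hydrogen bond forms, a carbon-carbon bond breaks, a hydrogen-nitrogen bond breaks and a nitrogen-nitrogen single bond becomes a double bond; the other members are steps that start from one molecule, taken from a public data set and computed anew, that share this pattern. For the class it counts which bonds change and which of them share an atom, nothing else in the molecule; no member has more than 10 non-hydrogen atoms.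

Now take those three labels in turn. C6-H5 is the one new bond, and C4-C6 and N5-H5 are the two that break. What is the starting molecule? It is an open-chain hydrazine, `C[CH2:6][C:4](C)(C)[NH:9][NH:5]C`, with one hydrogen on each nitrogen. Look at N5: it bears a methyl group, H5 and N9. Look at N9: it bears its own hydrogen and is joined to C4. And what does C4 carry? Two methyl groups, N9 and C6. C6 is the methylene carbon of an ethyl group on C4. Where does H5 end up? On C6, and that ethyl group leaves with it as ethane, `CC`. The other product is `C/[N:5]=[NH+:9]/[C-:4](C)C`: N5 now bears its methyl group and a double bond to N9, N9 carries a formal positive charge, and C4, with three bonds, carries a formal negative charge.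

Counted from the minimum at the reactant end of the path: electronic energies, gas phase, geometries from B3LYP-D3(BJ)/def2-SVP throughout. 71.0 kcal/mol at M06-2X/def2-TZVP, 71.3 kcal/mol at ωB97M-V/def2-TZVP: this step's barrier moves by +0.3 kcal/mol between the two. Its class, 57 steps computed alike, has a median of 0.0 kcal/mol for that change, with eight of ten from -0.5 kcal/mol to +0.4 kcal/mol: this step lies inside that span. In the median the class hardly moves, by 0.0 kcal/mol: what matters is the allowance; for a next step computed alike expect the barrier at ωB97M-V/def2-TZVP within 0.5 kcal/mol of its barrier at M06-2X/def2-TZVP plus the class's median: the sum lay that near in eight of ten or more of the steps counted. Two distances for this step: 0.3 kcal/mol between its barriers at M06-2X/def2-TZVP and at ωB97M-V/def2-TZVP as they stand, 0.3 kcal/mol once the median is added (71.0 kcal/mol): the latter is within the allowance. This step is itself among the 57 steps counted.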